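`[CH:5]#[N+:6][CH2-:3].CCO[CH:8]=[C:4](C)C`

The alkene carbon C8 in `CCO[CH:8]=[C:4](C)C` carries an ethoxy group and one hydrogen, and its neighbour C4 carries two methyl groups. In `[CH:5]#[N+:6][CH2-:3]` the carbon C5 carries one hydrogen and a triple bond to N6, which bears a positive charge, and C3 is a methylene end with a negative charge. The step as drawn is `[CH:5]#[N+:6][CH2-:3].CCO[CH:8]=[C:4](C)C>>CCO[C@@H:8]1[CH:5]=[N:6][CH2:3][C:4]1(C)C`. Two bonds form, C5-C8 and C3-C4, while C8-C4 drops to a single bond and C5-N6 drops to a double bond. The product is a five-membered ring holding one nitrogen. The step drawn here, read from left to right, is a 1,3-dipolar cycloaddition of a nitrile ylide to an alkene.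

Before any calculation, what height would a chemist put on this climb? The forecaster reasoned that the ylide should be very reactive and that its barrier would start low. It reasoned that the ethoxy group should make the alkene electron rich and weaken the electronic match with the ylide. The forecaster thought that C4 should cost extra energy as it becomes a quaternary centre. It concluded that both features should push the barrier above that low start. The forecaster also reasoned that the step should be strongly exothermic. It argued that a carbon-carbon pi bond and a charge-separated ylide would give way to two new single bonds and a carbon-nitrogen double bond.

Now the climb itself. Unless something else is named, barriers are counted from the separated molecules and given in electronic energy, in the gas phase, at ωB97M-V/def2-TZVP//B3LYP-D3(BJ)/def2-SVP. The saddle point of this step stands at a 12.2 kcal/mol barrier at ωB97M-V/def2-TZVP//B3LYP-D3(BJ)/def2-SVP in the gas phase, in electronic energy, above the separated molecules. The blind forecast of 11.0 kcal/mol for the barrier in electronic energy above the separated molecules at ωB97M-V/def2-TZVP//B3LYP-D3(BJ)/def2-SVP in the gas phase lies 1.2 kcal/mol under the calculated value and counts as a hit.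

A chemist planning a reaction rarely stops at bare electronic energy. Next in line comes a 13.9 kcal/mol barrier at ωB97M-V/def2-TZVP//B3LYP-D3(BJ)/def2-SVP in the gas phase, in electronic energy with zero-point energy, above the separated molecules. The enthalpy of activation is the heat content of the saddle point minus that of the starting molecules at a given temperature. That count comes out as a 13.1 kcal/mol barrier at ωB97M-V/def2-TZVP//B3LYP-D3(BJ)/def2-SVP in the gas phase, in enthalpy, above the separated molecules. The free energy brings a 26.1 kcal/mol barrier at ωB97M-V/def2-TZVP//B3LYP-D3(BJ)/def2-SVP in the gas phase, in free energy (harmonic, 1 atm), above the separated molecules. Treating the low modes differently brings a 26.3 kcal/mol barrier at ωB97M-V/def2-TZVP//B3LYP-D3(BJ)/def2-SVP in the gas phase, in free energy (low modes after Grimme, 1 atm), above the separated molecules. Switching the standard state brings a 24.2 kcal/mol barrier at ωB97M-V/def2-TZVP//B3LYP-D3(BJ)/def2-SVP in the gas phase, in free energy (harmonic, 1 M), above the separated molecules. With both changes in place there stands a 24.4 kcal/mol barrier at ωB97M-V/def2-TZVP//B3LYP-D3(BJ)/def2-SVP in the gas phase, in free energy (low modes after Grimme, 1 M), above the separated molecules.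

All of these start from two molecules apart. The two partners can also start as a complex, the minimum at the reactant end of the path. From that complex the saddle point stands at a 16.9 kcal/mol barrier at ωB97M-V/def2-TZVP//B3LYP-D3(BJ)/def2-SVP in the gas phase, in electronic energy, above the complex of the two partners. The free-energy count from there comes to a 20.8 kcal/mol barrier at ωB97M-V/def2-TZVP//B3LYP-D3(BJ)/def2-SVP in the gas phase, in free energy (harmonic, 1 M), above the complex of the two partners.

How far apart do the two zeros lie? Counted from the complex of the two partners the barrier in electronic energy at B3LYP-D3(BJ)/def2-SVP in the gas phase is 5.7 kcal/mol higher than counted from the separated molecules. The depth of the complex is no sharp number here: in a double-zeta basis close partners borrow each other's basis functions, and that lowers both the complex and the transition state by a few kcal/mol against the separated molecules.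

Now the ring at the end of the path. The step shows a -57.1 kcal/mol reaction energy at B3LYP-D3(BJ)/def2-SVP in the gas phase, in electronic energy, between the minima at the two ends of the path. The step has a -65.6 kcal/mol reaction energy at ωB97M-V/def2-TZVP//B3LYP-D3(BJ)/def2-SVP in the gas phase, in electronic energy, between the minima at the two ends of the path. The step carries a -72.4 kcal/mol reaction energy at ωB97M-V/def2-TZVP//B3LYP-D3(BJ)/def2-SVP in the gas phase, in electronic energy, between the separate, relaxed molecules of the two sides. The blind forecast of -62.0 kcal/mol for the reaction energy in electronic energy between the separate, relaxed molecules of the two sides at ωB97M-V/def2-TZVP//B3LYP-D3(BJ)/def2-SVP in the gas phase lies 10.4 kcal/mol over the calculated value.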